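In `C[C:2]1=[CH:11][CH:9]=[C:12](c2ccoc2)[CH2:3][CH2:7]1.[CH2:6]=[CH2:10]>>C[c:2]1[cH:11][cH:9][c:12](-c2ccoc2)[cH:3][cH:7]1.[CH3:6][CH3:10]` I have to make H3-C6 and H7-C10, and I have to break H3-C3 and C7-H7. That is two bonds formed and two broken. Each of the four has a hydrogen at one end. I start on the ring of `C[C:2]1=[CH:11][CH:9]=[C:12](c2ccoc2)[CH2:3][CH2:7]1`. It has six members. C2-C11 and C9-C12 are drawn double. H3 sits on C3, H7 sits on C7, and C3 is bonded to C7. Both hydrogens leave neighbouring ring carbons. The partner `[CH2:6]=[CH2:10]` takes them up, the former H3 on C6 and the former H7 on C10. C6-C10 drops to a single bond, and the partner leaves as `CC`. The six-membered ring ends as the benzene ring of `Cc1ccc(-c2ccoc2)cc1`. The drawn reaction is one step, with all four bonds in it.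

I now have three questions. How high is the barrier? What else goes along with it? How evenly do the four bonds change at the saddle point?

Next, what varies. Only the group on C12 differs. I fix its place first. C12 is bonded to C3, and C3 carries H3. C3 is bonded to C7, and that puts two bonds between C12 and C7. The methyl group stands on C2, three bonds from C12 whichever way I walk round the ring. C2 is bonded to C7. Every member therefore has its group one bond away from a carbon that gives up a hydrogen.

Now the five groups. The 3-furyl member is the one I already drew. Its joining carbon has one ring carbon between it and the ring oxygen. The cyclopropyl member, `CC1=CC=C(C2CC2)CC1`, joins through a carbon of a three-membered ring. The nitro member, `CC1=CC=C([N+](=O)[O-])CC1`, joins through nitrogen, and that nitrogen bears a formal positive charge. The 2-furyl member, `CC1=CC=C(c2ccco2)CC1`, joins through a carbon bonded directly to the ring oxygen. The trifluoromethyl member, `CC1=CC=C(C(F)(F)F)CC1`, joins through a carbon that carries three fluorines.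

I sort them by the joining atom. Four join through carbon. The nitro member joins through nitrogen. Within the carbon group, the two furyl members share one five-membered ring and differ in the place of its oxygen.

Time for energies. Energies are given in electronic energy at ωB97M-V/def2-TZVP//B3LYP-D3(BJ)/def2-SVP in the gas phase and a barrier is counted from the complex of the two partners, unless something else is named. How high is each member's barrier? In rising order of the barrier in electronic energy above the complex of the two partners at ωB97M-V/def2-TZVP//B3LYP-D3(BJ)/def2-SVP in the gas phase: the 3-furyl member, 36.7 kcal/mol, and the nitro member, 36.7 kcal/mol, and the trifluoromethyl member, 37.0 kcal/mol, and the cyclopropyl member, 37.2 kcal/mol, and the 2-furyl member, 37.4 kcal/mol, about the same. I write down the spread as well, a range of 0.7 kcal/mol between the lowest and the highest value of the barrier in electronic energy above the complex of the two partners at ωB97M-V/def2-TZVP//B3LYP-D3(BJ)/def2-SVP in the gas phase in the series. Beside it I put a range of 0.9 kcal/mol between the lowest and the highest value of the barrier in electronic energy above the complex of the two partners at B3LYP-D3(BJ)/def2-SVP in the gas phase in the series.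

Which other quantity changes from member to member? I take one at a time, and the reaction energy comes next. In rising order of the reaction energy in electronic energy between the minima at the two ends of the path at ωB97M-V/def2-TZVP//B3LYP-D3(BJ)/def2-SVP in the gas phase: the 3-furyl member, -38.1 kcal/mol, and the cyclopropyl member, -37.9 kcal/mol, about the same; the 2-furyl member, -36.4 kcal/mol, and the trifluoromethyl member, -35.9 kcal/mol, and the nitro member, -35.7 kcal/mol, about the same.

Now I go to the saddle point. I look at the two breaking bonds, since they sit on the neighbouring ring carbons. How long are they in each member? H3-C3 at the transition state of the 3-furyl member, 1.30 Å, and C7-H7, 1.30 Å, are about the same. For the cyclopropyl member, H3-C3 at the transition state of the cyclopropyl member, 1.30 Å, and C7-H7, 1.30 Å, are about the same. Turning to the nitro member, C7-H7 at the transition state of the nitro member, 1.32 Å, is longer than H3-C3, 1.28 Å. In the 2-furyl member, H3-C3 at the transition state of the 2-furyl member, 1.29 Å, and C7-H7, 1.31 Å, are about the same. In the trifluoromethyl member, H3-C3 at the transition state of the trifluoromethyl member, 1.30 Å, and C7-H7, 1.31 Å, are about the same.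

Lengths are one measure. Bond orders are the other, and I count with them now: the bond orders are of Wiberg's kind, in the IAO basis, at B3LYP-D3(BJ)/def2-SVP. How far has each bond come? I take the 3-furyl member again. H3-C6 has made 40% of its change in bond order at the transition state of the 3-furyl member, and H7-C10 has made 40% of its change in bond order. On the breaking side, H3-C3 has made 42% of its change in bond order, and C7-H7 has made 41% of its change in bond order. At the transition state of the 3-furyl member, H3-C3 and C7-H7 are about equally far along.

I check the same pair in the nitro member, the one member joined through nitrogen. C7-H7 and H3-C3 are about equally far along at the transition state of the nitro member. On average the four forming and breaking bonds stand at 41% of their change in bond order at the transition state of the nitro member.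

How evenly do the four bonds change? I read a synchronicity of 0.98 at the transition state of the 3-furyl member. For the nitro member I read a synchronicity of 0.98 at the transition state of the nitro member. Where does the saddle point stand on the path? The transition state is central in all five members.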